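`c1ccc([NH2+:8][BH3-:6])cc1.C[N:2]=[CH2:4]`

A phenyl ring sits on N8, which also bears H8, one further hydrogen and the boron B6. B6 carries H6 and two further hydrogens. As drawn, N8 has a formal positive charge and B6 a formal negative charge. In the other molecule on the left, N2 bears a methyl group and is double-bonded to C4, a methylene end. The reaction as drawn is `c1ccc([NH2+:8][BH3-:6])cc1.C[N:2]=[CH2:4]>>c1ccc([NH:8][BH2:6])cc1.C[NH:2][CH3:4]`.

The step drawn here, read from left to right, is a transfer of two hydrogens from an amine borane to an imine.

What stands on each side? On the left are the amine borane `[BH3-:6][NH2+:8]c1ccccc1` and the imine `[CH2:4]=[N:2]C`. On the right, `[BH2:6][NH:8]c1ccccc1` has the phenyl ring and one hydrogen on N8, which is bonded to B6, and B6 holds two hydrogens; neither atom has a formal charge. The other product, `C[NH:2][CH3:4]`, is dimethylamine: N2 carries a methyl group, the former H8 and C4, and C4 is a second methyl group that includes H6.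

Which hydrogen ends up at which atom of the imine? H8 passes from N8 to N2: H8-N8 breaks and H8-N2 forms. H6 passes from B6 to C4: B6-H6 breaks and H6-C4 forms.

What becomes of the imine's double bond? C4-N2 drops to a single bond.

Only the level of the energy changes: the geometries are those of B3LYP-D3(BJ)/def2-SVP; the comparison is of electronic energies in the gas phase; a reaction energy is the difference between the separate, relaxed molecules of the two sides.

At M06-2X/def2-TZVP this step's reaction energy is -34.8 kcal/mol; at ωB97M-V/def2-TZVP it is -33.1 kcal/mol; that is a shift of +1.7 kcal/mol.

Within the class, over 127 counted steps, the shift has a median of +1.2 kcal/mol, eight of ten from +0.8 kcal/mol to +1.6 kcal/mol; this step, one of those counted, lies over that span.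

With a further step of this class in hand, add 1.2 kcal/mol to the value at M06-2X/def2-TZVP, and the result estimates its reaction energy at ωB97M-V/def2-TZVP, with a margin of 0.4 kcal/mol (how far the span above reaches from its median); such a margin covers the move from one level to the other and says nothing of the error left at the second.

Worked on this step, -34.8 kcal/mol plus 1.2 kcal/mol makes -33.6 kcal/mol, where ωB97M-V/def2-TZVP gives -33.1 kcal/mol; 0.5 kcal/mol apart, outside the margin.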